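`CC(=O)N(C)[CH2:5][CH2:2][N+:4](C)(C)[O-:9]`

Four bonds need attention here, H5-O9, H5-C5, C2-N4 and C5-C2, and all four stand in the drawn step: `CC(=O)N(C)[CH2:5][CH2:2][N+:4](C)(C)[O-:9]>>CC(=O)N(C)[CH:5]=[CH2:2].C[N:4](C)[OH:9]`. The step drawn here, read from left to right, is a Cope elimination.

The starting material, `CC(=O)N(C)[CH2:5][CH2:2][N+:4](C)(C)[O-:9]`, is a single neutral molecule with two nitrogens. One is an amide nitrogen, which carries an acetyl group, a methyl group and a two-carbon chain. The chain runs from that nitrogen to C5, then to C2, then to N4. N4 is the second nitrogen, and as drawn it has four substituents: C2, two methyl groups and O9. N4 bears a formal positive charge and O9 a formal negative charge, and O9 has no other bond. So this end of the molecule is an amine oxide. C5 and C2 are both methylene carbons, and H5 is one of the two hydrogens on C5.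

Now the changes, read from the drawing. H5 moves from carbon to oxygen: H5-C5 breaks and H5-O9 forms. C2-N4 breaks as well, and the chain is cut away from N4. C5-C2 rises to a double bond. One molecule goes in and two come out, and neither of them has a formal charge. The first, `C=CN(C)C(C)=O`, has a new carbon-carbon double bond, so the amide nitrogen now bears a vinyl group. The second, `CN(C)O`, is a neutral hydroxylamine with a new oxygen-hydrogen bond. The acetyl group and all three methyl groups stay as drawn.

Counted from the reactant at its lowest located minimum; in this class one molecule passes through the saddle point; all at B3LYP-D3(BJ)/def2-SVP in the gas phase, the geometries and harmonic frequencies too. Vibrations keep half a quantum each even at absolute zero: the zero-point energy; its change on the way to the saddle point goes into the barrier. A correction of -4.9 kcal/mol leads from 22.4 kcal/mol in electronic energy to 17.5 kcal/mol with zero-point energy. 63 reactions counted for the class: a median correction of -4.3 kcal/mol, four in five between -4.8 kcal/mol and -3.5 kcal/mol. For a further reaction of the class: its electronic barrier less 4.3 kcal/mol, margin 0.8 kcal/mol: enough in at least four of five counted reactions. For this reaction the median correction gives 18.1 kcal/mol, the computed barrier 17.5 kcal/mol: a gap of 0.6 kcal/mol, inside the margin. B3LYP-D3(BJ)/def2-SVP puts this step's electronic barrier too low: on the same geometries ωB97M-V/def2-TZVP gives 30.0 kcal/mol.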